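A: Take the structures as drawn: `N1(C(SCCCOc2cc(ccc2)NC(=O)/[CH:1]=[CH:7]/C(=O)OC)=S)CCCCC1.[cH:5]1[cH:8][cH:9][cH:6]o1>>O(c1cccc(NC(=O)[C@H:1]2[C@@H:7]([C@@H:6]3O[C@H:5]2[CH:8]=[CH:9]3)C(OC)=O)c1)CCCSC(=S)N1CCCCC1`. In the substrate, C7 and C1 are the two carbons of the alkene; C7 carries the ester group and C1 carries the amide group. In the furan, the ring oxygen stands between C5 and C6, and C6 and C5 are linked through C9 and C8.

B: What changes between the two sides?

A: Two bonds form, C7-C6 and C1-C5. C7-C1, C6-C9 and C8-C5 become single and C9-C8 rises to a double bond. In the product, the oxygen bridges C5 and C6.

B: What kind of step is that?

A: Read left to right, the step is a Diels-Alder reaction.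

B: What would someone reason from the drawings?

A: The forecaster had the structures, the bonds that change, the method and the questions, but no number. The forecaster reasoned that furan was a poor diene because it would have to give up its aromatic stabilization. The forecaster judged that the two acceptor groups on opposite carbons would activate the alkene moderately. It expected the ester group to be the stronger acceptor because the nitrogen lone pair would reduce the pull of the amide carbonyl. The forecaster concluded that C1 would be slightly more electrophilic than C7.

B: What did that imply for the two new bonds?

A: The forecaster expected C1-C5 to be somewhat shorter than C7-C6 in the transition structure. It reasoned that acceptors on both alkene carbons would keep the difference small.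

B: And for the energy?

A: The barrier should reflect the lost aromatic stabilization and the moderate activation.

B: Now the calculation. What stands behind its numbers?

A: Both energies and geometries were taken from the neural network potential OrbMol v2. The potential was fitted to ωB97M-V with def2-TZVPD. A small network taught on like steps at the potential's target DFT level corrected geometries and energies alike. Barriers are counted from the complex of the two partners, as gas-phase electronic energy.

B: How high is the climb?

A: This step has a barrier of 24.6 kcal/mol. The blind guess of 23.0 kcal/mol for the barrier was 1.6 kcal/mol too low. The barrier starts from one conformer and arrangement of the partners, and a lower one is not ruled out.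

B: And the step as a whole?

A: Next comes a -4.3 kcal/mol reaction energy between the two end minima.

B: What do the bonds look like at the saddle point?

A: Bond orders (Wiberg) and charges are those of GFN2-xTB. The alkene bond shows a C7-C1 bond order of 1.40 in the transition state. The furan ring shows a C6-C9 bond order of 1.30, a C9-C8 bond order of 1.57 and a C8-C5 bond order of 1.27. The new bonds show a C7-C6 bond order of 0.35 and a C1-C5 bond order of 0.41.

B: What are the new bonds like in the product?

A: The product has a C7-C6 length of 1.56 Å at the end of the path and a C1-C5 distance of 1.57 Å at the path's end.

B: And their lengths at the transition state?

A: The optimised structure shows C7-C6 at 2.15 Å at the saddle point. The guess of 2.25 Å for C7-C6 lay 0.10 Å too long. The other new bond stands at a C1-C5 distance of 2.04 Å in the transition state. The forecast of 2.13 Å for C1-C5 came out 0.09 Å too long.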